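`C1CC12[CH:4]=[CH:5][CH:3]=[CH:9]2.CC/[CH:6]=[N:7]/C`

C4 and C9 are each bonded to the spiro carbon shared with a cyclopropane ring. C6 carries an ethyl group and N7 a methyl group. The step as drawn is `C1CC12[CH:4]=[CH:5][CH:3]=[CH:9]2.CC/[CH:6]=[N:7]/C>>CC[C@H:6]1[C@@H:4]2C3(CC3)[C@@H:9]([CH:3]=[CH:5]2)[N:7]1C`. As drawn, from left to right, this step is a hetero-Diels-Alder reaction of a diene with a heterodienophile. C4-C6 forms and C9-N7 forms. C4-C5 drops to a single bond, C3-C9 drops to a single bond, C6-N7 drops to a single bond and C5-C3 rises to a double bond.

The forecaster reasoned that no electron-withdrawing group stood on C6 or N7. It judged the ethyl and methyl groups mildly electron-donating and the diene electron-neutral. The forecaster mistakenly thought the cyclopropane too remote to affect the frontier orbitals much, when in fact that ring is bonded directly to both ends of the diene. It concluded that the orbital energy gap would be larger than for an activated partner, and that the barrier would lie noticeably above that of cyclopentadiene with a simple hydrocarbon partner. For the reaction energy, the forecaster reasoned that trading two pi bonds for two sigma bonds should release energy. It argued that the new carbon-nitrogen bond would be weaker than a carbon-carbon bond. The forecaster expected a downhill step that would release less energy than cyclopentadiene normally does.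

The setting, unless another is named: electronic energy, ωB97M-V/def2-TZVP//B3LYP-D3(BJ)/def2-SVP, the gas phase, with a barrier measured from the separated molecules. The transition state is endo, and its reacting atoms form a ring of six. The calculation finds a barrier that comes to 30.8 kcal/mol in electronic energy above the separated molecules at ωB97M-V/def2-TZVP//B3LYP-D3(BJ)/def2-SVP in the gas phase. On the height of this climb, the blind forecast of 26.0 kcal/mol for the barrier in electronic energy above the separated molecules at ωB97M-V/def2-TZVP//B3LYP-D3(BJ)/def2-SVP in the gas phase was 4.8 kcal/mol too low.

The first correction yields a barrier that comes to 32.2 kcal/mol in electronic energy with zero-point energy above the separated molecules at ωB97M-V/def2-TZVP//B3LYP-D3(BJ)/def2-SVP in the gas phase. In terms of the shift, the barrier, counted from the separated molecules, rises by 1.4 kcal/mol when electronic energy with zero-point energy takes the place of electronic energy at B3LYP-D3(BJ)/def2-SVP in the gas phase. The enthalpy of activation is the heat content of the saddle point minus that of the starting molecules, with vibrational and thermal terms included. The next entry in the series is a barrier that comes to 31.4 kcal/mol in enthalpy above the separated molecules at ωB97M-V/def2-TZVP//B3LYP-D3(BJ)/def2-SVP in the gas phase. The barrier, counted from the separated molecules, moves by 0.6 kcal/mol when enthalpy takes the place of electronic energy at B3LYP-D3(BJ)/def2-SVP in the gas phase: the two values count as about the same. Turning to the entropic level of description, the count stands at a barrier that comes to 45.4 kcal/mol in free energy (harmonic, 1 atm) above the separated molecules at ωB97M-V/def2-TZVP//B3LYP-D3(BJ)/def2-SVP in the gas phase. The barrier, counted from the separated molecules, rises by 14.6 kcal/mol when free energy (harmonic, 1 atm) takes the place of electronic energy at B3LYP-D3(BJ)/def2-SVP in the gas phase. A separate treatment of the soft vibrations leads to a barrier that comes to 45.8 kcal/mol in free energy (low modes after Grimme, 1 atm) above the separated molecules at ωB97M-V/def2-TZVP//B3LYP-D3(BJ)/def2-SVP in the gas phase. With the standard state changed as well, the saddle point lies at a barrier that comes to 43.9 kcal/mol in free energy (low modes after Grimme, 1 M) above the separated molecules at ωB97M-V/def2-TZVP//B3LYP-D3(BJ)/def2-SVP in the gas phase.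

The count can also begin at the minimum where the partners already touch. From there the calculation arrives at a barrier that comes to 34.6 kcal/mol in electronic energy above the complex of the two partners at ωB97M-V/def2-TZVP//B3LYP-D3(BJ)/def2-SVP in the gas phase. The corresponding entry for the last treatment is a barrier that comes to 38.5 kcal/mol in free energy (low modes after Grimme, 1 M) above the complex of the two partners at ωB97M-V/def2-TZVP//B3LYP-D3(BJ)/def2-SVP in the gas phase. The two zeros can be compared directly: counted from the complex of the two partners the barrier in electronic energy at B3LYP-D3(BJ)/def2-SVP in the gas phase is 4.0 kcal/mol higher than counted from the separated molecules. One caution: in a basis of this size each partner borrows the other's basis functions once the two are close, which lowers the complex and the transition state by a few kcal/mol against the separated molecules (basis-set superposition).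

The path has a -5.0 kcal/mol reaction energy in electronic energy between the minima at the two ends of the path at B3LYP-D3(BJ)/def2-SVP in the gas phase. The reaction shows a -11.4 kcal/mol reaction energy in electronic energy between the separate, relaxed molecules of the two sides at ωB97M-V/def2-TZVP//B3LYP-D3(BJ)/def2-SVP in the gas phase. The blind forecast of -25.0 kcal/mol for the reaction energy in electronic energy between the separate, relaxed molecules of the two sides at ωB97M-V/def2-TZVP//B3LYP-D3(BJ)/def2-SVP in the gas phase was 13.6 kcal/mol too low. The step has a -7.6 kcal/mol reaction energy in electronic energy between the minima at the two ends of the path at ωB97M-V/def2-TZVP//B3LYP-D3(BJ)/def2-SVP in the gas phase.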